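`c1(SC)c[cH:2][cH:9][c:7](c1)NC(=O)N[C@H]1C(N(CC1)c1ccc(cc1)F)=O.[CH3:6]`

What barrier and what C9-C6 distance at the transition state belong to the step `c1(SC)c[cH:2][cH:9][c:7](c1)NC(=O)N[C@H]1C(N(CC1)c1ccc(cc1)F)=O.[CH3:6]>>[CH3:6][C@@H:9]1[CH:2]=CC(SC)=C[C:7]1NC(=O)N[C@H]1C(=O)N(CC1)c1ccc(F)cc1`?

The forecaster could see the structures, the bonds that change, the level and the medium, and it could see no number of the calculation. As drawn, the step is an attack of a small carbon radical at a ring carbon of a six-membered aromatic ring. In the substrate, C9 is a ring carbon bearing hydrogen, bonded to C7 and C2. C7 carries the nitrogen of the side chain, and the methylthio group stands on the ring carbon para to C9. As drawn, C9-C6 forms, and C9-C7 and C2-C9 each drop to a single bond.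

The forecaster reasoned that the methyl radical was highly reactive and nearly neutral in polarity. It expected an exothermic step with an early transition state. The forming bond should stay long there, and the ring should be only slightly distorted. The forecaster reasoned that the unpaired electron of the adduct would spread over C7, C2 and the carbon bearing sulfur. It thought that the nitrogen and sulfur lone pairs would each delocalize that spin and stabilize the adduct. Only a part of that stabilization should reach an early transition state, so the barrier should lie a little below that of an unsubstituted benzene ring. Attack at a hydrogen-bearing carbon should cost little. Dispersion contact between the methyl radical and the large substrate should trim the barrier slightly. The forecaster reasoned that an electronic energy without zero-point correction would also sit below typical activation values.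

The origin of both energies and geometries is OrbMol v2 (a neural network potential). The zero is the isolated molecules, in gas-phase electronic energy.

The computation yields a 7.9 kcal/mol barrier. The blind guess of 6.5 kcal/mol for the barrier was 1.4 kcal/mol too low. Beside it, the step has a reaction energy of -19.8 kcal/mol between the isolated, relaxed molecules of the two sides. The path began from a single starting conformer.

Now the geometry, with the ring first. The reactant shows C9-C7 at 1.39 Å at the start of the path and a C2-C9 distance of 1.39 Å at the path's reactant end. The saddle point has C9-C7 of length 1.42 Å in the transition structure and a C2-C9 distance of 1.41 Å at the saddle. The product has C9-C7 at 1.51 Å at the path's end, a C2-C9 distance of 1.50 Å at the path's end and a C9-C6 distance of 1.54 Å at the end of the path.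

For the forming bond itself, the computed saddle point has C9-C6 at 2.22 Å at the transition state. The guess of 2.30 Å for C9-C6 turned out 0.08 Å too long. The potential aims to copy ωB97M-V with def2-TZVPD. The energy of the separated reactants was raised by four tenths of a kcal/mol, to agree with DFT on related steps.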